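Notes on this step, groups at the reacting atoms to begin with. In `COC(OC)[C:6]#[CH:9]` the internal alkyne carbon C6 carries the acetal carbon, which bears two methoxy groups and one hydrogen, while the terminal alkyne carbon C9 carries a hydrogen. In `C[S:5][OH:8]` S5 carries a methyl group and O8, and O8 carries H8. The product as drawn is `COC(OC)/[CH:6]=[CH:9]/[S@@:5](C)=[O:8]`.

As drawn, from left to right, this step is a syn addition of a sulfenic acid to an alkyne over five centres, giving the vinyl sulfoxide.

H8 passes from O8 to C6: the O8-H8 bond breaks and C6-H8 forms. The other new bond, C9-S5, forms at the terminal carbon. C6-C9 is drawn triple in the alkyne and double in the product, where C6 and C9 each carry one hydrogen. The product's double bond is drawn with the acetal carbon and S5 on opposite sides. In the product S5 carries the methyl group, C9 and a doubly bonded O8, and it is drawn with a defined configuration.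

As its zero a barrier has the separated molecules; no structure was relaxed in a solvent model: each such model acts on the gas-phase geometries as they are; every barrier here is an electronic energy at B3LYP-D3(BJ)/def2-SVP. For this step the calculation gives a barrier of 6.7 kcal/mol in the gas phase and of 8.2 kcal/mol in a conductor-like polarizable continuum model of toluene; that makes a shift of +1.5 kcal/mol. Across the 338 steps counted in this class, this change of medium moves the barrier by +1.8 kcal/mol in the median; +1.4 kcal/mol to +2.1 kcal/mol covers eight of ten steps; this step is one of the counted; it lies within that span. Turning to a further step of this class, its barrier in the gas phase plus 1.8 kcal/mol stands for the one in the conductor-like model of toluene, the margin being 0.4 kcal/mol, the span's greatest distance from the median; the margin takes up the spread of the shift: how near a continuum model comes to a real solvent is another matter. This step's barrier by the rule is 6.7 kcal/mol plus 1.8 kcal/mol, which is 8.5 kcal/mol, beside 8.2 kcal/mol computed in the conductor-like model of toluene, and that leaves 0.3 kcal/mol, inside the margin; had nothing been added, 1.5 kcal/mol would lie between the two.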